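What has to be known first is what the drawing holds: `FC(F)(F)[C:3](/[CH:4]=[CH:7]\[CH:5]=[CH:2]/[CH3:8])=[CH:11]\F>>FC(F)(F)/[C:3](=[CH:4]/[CH:7]=[CH:5]\[CH:2]=[CH2:8])[CH2:11]F`. The forecaster pictured a triene whose hydrogen would travel from the methyl carbon C8 to the fluorine-bearing terminus C11. The step drawn here, read from left to right, is a [1,7]-sigmatropic hydrogen shift.

Read atom by atom, the reactant has the methyl carbon C8 on C2, double bonds at C2-C5, C7-C4 and C3-C11, a trifluoromethyl group on C3 and a fluorine on C11. The product has a fluoromethyl carbon at C11 and a methylene end at C8. H8-C8 breaks and H8-C11 forms. C2-C5, C7-C4 and C3-C11 each drop to a single bond, and C8-C2, C5-C7 and C4-C3 each rise to a double bond.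

How high is the climb, and what does the top look like? The forecaster pictured the chain coiling into a helix, and it reasoned that the all-cis arrangement would let the two termini approach. The forecaster judged that the fluorine should prefer a saturated carbon to a vinylic one. It concluded that the product should lie below the reactant. The forecaster argued that an allowed, exothermic shift in a flexible open chain should cost more than one in a cyclic triene already held in shape, and that it should cost less than a hydrogen shift involving fewer electrons. The forecaster inferred a figure for the barrier from that comparison. For the saddle point the forecaster pictured a hydrogen between the two carbons in a nearly linear bridge. The forecaster reasoned that exothermicity would push the structure toward the reactant side, and that the breaking bond to C8 would be shorter than the forming bond to C11. It concluded that the transition state would be central.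

Is there a single saddle point to speak of? The computed structure has a single imaginary frequency of 1384i cm-1. In that motion, H8-C11 makes up 51% of the stretching of the two forming and breaking bonds in the imaginary mode, and H8-C8 makes up 49% of the stretching of the two forming and breaking bonds in the imaginary mode. The path runs in one stage.

How long are the bonds to the travelling hydrogen at the top? The reactant end has H8-C8 at 1.11 Å at the reactant end of the path, and the saddle point has H8-C8 at 1.36 Å at the transition state. The forecast of 1.38 Å for H8-C8 came out 0.02 Å too long, which counts as a hit. The other bond needs the same check. The product end has H8-C11 at 1.11 Å at the product end of the path, and the optimised saddle point has H8-C11 at 1.36 Å at the transition state. On the C11 side, the forecast of 1.50 Å for H8-C11 came out 0.14 Å too long. Side by side, H8-C11 at the transition state, 1.36 Å, and H8-C8, 1.36 Å, are about the same.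

A length alone leaves open how much bonding remains, so a second measure is needed. By bond order is meant the Wiberg bond order in the IAO basis, by charge the IAO charge, at B3LYP-D3(BJ)/def2-SVP. The two links to H8 show an H8-C11 bond order of 0.45 at the transition state and an H8-C8 bond order of 0.45. H8-C8 has covered 52% of the way to its product bond order, and H8-C11 has covered 49% of the way to its product bond order. The two forming and breaking bonds have made 51% of their change in bond order on average, with a synchronicity of 0.97 at the transition state. Now the place of the saddle point on the path. The blind forecast that the transition state would be central holds: this is a central transition state.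

What of the chain between the two ends? Three of its links stand at a C8-C2 bond order of 1.37 at the transition state, a C5-C7 bond order of 1.42 and a C4-C3 bond order of 1.43. The remaining three stand at a C2-C5 bond order of 1.45, a C7-C4 bond order of 1.41 and a C3-C11 bond order of 1.27.

And the charges on the three atoms of the bridge? H8 carries 0.14 e on H8 at the reactant end of the path and 0.15 e on H8 at the transition state. The methyl carbon carries -0.39 e on C8 at the reactant end of the path and -0.32 e on C8 at the transition state. The receiving carbon carries 0.19 e on C11 at the reactant end of the path and 0.12 e on C11 at the transition state.

That leaves the energy. What follows is electronic energy at PBE0-D3(BJ)/def2-TZVP on geometries from B3LYP-D3(BJ)/def2-SVP in the gas phase wherever nothing else is named, with each barrier counted from the reactant at its lowest located minimum. The two ends of the step carry a reaction energy in electronic energy between the separate, relaxed molecules of the two sides at PBE0-D3(BJ)/def2-TZVP//B3LYP-D3(BJ)/def2-SVP in the gas phase that comes to -4.3 kcal/mol. Does a surrounding medium move the climb? Going from the gas phase to the SMD (solvation model based on density) continuum model of acetonitrile at B3LYP-D3(BJ)/def2-SVP, in electronic energy, moves the barrier, counted from the reactant at its lowest located minimum, by 0.1 kcal/mol, which counts as about the same. Going from the gas phase to the SMD (solvation model based on density) continuum model of toluene at B3LYP-D3(BJ)/def2-SVP, in electronic energy, moves the barrier, counted from the reactant at its lowest located minimum, by 0.3 kcal/mol, which counts as about the same. How much then rests on the choice of functional and basis set? With the saddle point and the minima on both sides kept as optimised at B3LYP-D3(BJ)/def2-SVP, the barrier in electronic energy above the reactant at its lowest located minimum in the gas phase comes to 19.4 kcal/mol at B3LYP-D3(BJ)/def2-SVP, 23.6 kcal/mol at B3LYP/6-31G(d), 21.4 kcal/mol at B3LYP-D3(BJ)/6-31G(d), 18.0 kcal/mol at PBE0-D3(BJ)/def2-SVP and 19.0 kcal/mol at PBE0-D3(BJ)/def2-TZVP. The blind forecast of 26.0 kcal/mol for the barrier in electronic energy above the reactant at its lowest located minimum at PBE0-D3(BJ)/def2-TZVP//B3LYP-D3(BJ)/def2-SVP in the gas phase came out 7.0 kcal/mol too high.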